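Notes to self on the ene-type step between `[H]/[N:2]=[CH:8]\N` and `C/[CH:5]=[CH:1]\[CH2:6]C`, giving `C[CH:5]([CH:8](N)[NH2:2])/[CH:1]=[CH:6]\C`.

Bonds to keep track of. C8-C5 forms, and that is the new carbon-carbon link between the two molecules. N2-H6 forms, and C6-H6 breaks, so H6 is handed from the allylic carbon of the alkene to the imine nitrogen. Around these three, the drawn structures show the reshuffle of the multiple bonds. C5-C1 drops to a single bond. C1-C6 rises to a double bond. C8-N2 drops to a single bond. Counting round the reacting atoms C8, C5, C1, C6, H6 and N2 gives the ring of six atoms at the transition state. In the product C8 carries two amino groups and sits next to C5, which keeps its methyl group, and the alkene now lies between C1 and C6.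

Questions I want answered as I walk the path from the reactant end to the product end. Where does the transition state lie along the stretch in which the bonds change? Does the hydrogen move while the carbon-carbon bond closes, or does one of these events come first? How high is the barrier, and how does it look at a second level?

Conventions, so I do not have to look them up again. On bond orders, by bond order is meant the Wiberg bond order in the IAO basis. On energies, what follows is electronic energy at B3LYP-D3(BJ)/def2-SVP in the gas phase wherever nothing else is named, with each barrier counted from the complex of the two partners.

The place to look at is the top of the profile, and there the thing to check is where H6 stands between C6 and N2 and how close C8 has come to C5. In the calculation, at 34% of the stretch of the path in which the bonds change the electronic energy at B3LYP-D3(BJ)/def2-SVP in the gas phase is 37.0 kcal/mol above the complex of the two partners, with C8-C5 at 2.52 Å (bond order 0.24), N2-H6 at 1.16 Å (0.62), C6-H6 at 1.59 Å (0.26). This is the saddle point itself, as the transition state lies at 34% of the stretch of the path in which the bonds change.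

For the height, the geometry level yields a barrier in electronic energy above the complex of the two partners at B3LYP-D3(BJ)/def2-SVP in the gas phase that comes to 37.0 kcal/mol. The single-point refinement on the same geometry returns a barrier in electronic energy above the complex of the two partners at ωB97M-V/def2-TZVP//B3LYP-D3(BJ)/def2-SVP in the gas phase that comes to 44.8 kcal/mol.

Next thing to look at, on the product side of the top, is the carbon-carbon contact, together with whatever remains between H6 and its old carbon. Computed further on, at 76% of the stretch of the path in which the bonds change the electronic energy at B3LYP-D3(BJ)/def2-SVP in the gas phase is 24.5 kcal/mol above the complex of the two partners, with C8-C5 at 2.03 Å (bond order 0.66), N2-H6 at 1.02 Å (0.87), C6-H6 at 2.02 Å (0.04).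

That leaves the question of sequence between the hydrogen's arrival at nitrogen and the closing of the carbon-carbon bond. Is there a break in the path, a resting place between the events? Here along the path the bonds change in one stage. As for the sequence within it, along the path N2-H6 changes before C8-C5.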